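What sits at the reacting atoms, as drawn: `C=C[C:5]#[N+:8][O-:1].c1coc([C:7]#[N:4])n1>>C=C[c:5]1[n:8][o:1][c:7](-c2ncco2)[n:4]1`. As drawn, from left to right, this step is a 1,3-dipolar cycloaddition of a nitrile oxide to a nitrile.

The left partner, `C=C[C:5]#[N+:8][O-:1]`, is a three-atom chain of C5, N8 and O1, with a vinyl group on C5. C5 is triple-bonded to N8, N8 carries the formal plus charge, and O1 is the terminal oxygen with the formal minus charge. The vinyl group lies outside the bond changes: its two carbons carry labels in neither structure, and its double bond is drawn on both sides of the arrow. The other partner, `[N:4]#[C:7]c1ncco1`, is a five-membered oxazole ring carrying a cyano group. C7 is the cyano carbon and N4 the cyano nitrogen. C7 is attached to the ring carbon that lies between the ring oxygen and the ring nitrogen. The oxazole ring has no labelled atoms and is drawn unchanged in the product.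

Two bonds form, and each joins the two molecules. C5-N4 forms between the chain's carbon end and the cyano nitrogen. O1-C7 forms between the chain's oxygen end and the cyano carbon. C5-N8 and N4-C7, both triple as drawn, each drop to a double bond when the product is drawn with alternating bonds. The product, `C=C[c:5]1[n:8][o:1][c:7](-c2ncco2)[n:4]1`, has a new five-membered oxadiazole ring of C5, N8, O1, C7 and N4, and it carries no formal charges. C5 now bears the vinyl group, N8 and N4; O1 bears N8 and C7; C7 bears O1, N4 and the oxazole ring.

On geometries from B3LYP-D3(BJ)/def2-SVP throughout: electronic energies in the gas phase, with barriers from the separated molecules. Between B3LYP-D3(BJ)/def2-SVP and ωB97M-V/def2-TZVP this step's barrier moves by +3.2 kcal/mol: from 9.1 kcal/mol to 12.3 kcal/mol. The class's own record, 56 steps computed alike: a median move of +3.8 kcal/mol, eight of ten from +3.1 kcal/mol to +4.5 kcal/mol: this step lies inside that span. In eight of ten or more of these steps the class's median, added to the barrier at B3LYP-D3(BJ)/def2-SVP, gave the barrier at ωB97M-V/def2-TZVP to within 0.7 kcal/mol: on a next step of the class computed alike allow for that much. For this step too the sum came within the allowance: 12.9 kcal/mol, 0.6 kcal/mol from its barrier at ωB97M-V/def2-TZVP; without the median added the miss is 3.2 kcal/mol; this step is one of the 56 steps counted.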